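First thought on seeing `FC(F)[CH2:4][OH:9].C/[N:5]=[CH:8]/c1ccco1>>FC(F)[CH:4]=[O:9].C[NH:5][CH2:8]c1ccco1`: two hydrogens change hands between two molecules.

The step drawn here, read from left to right, is an uncatalysed transfer of two hydrogens from an alcohol to an imine.

Partner A is `[OH:9][CH2:4]C(F)F`, which bears O9, C4, H4 and H9, and partner B is `C/[N:5]=[CH:8]/c1ccco1`, which bears N5 and C8. C4 carries the difluoromethyl group and O9, O9 carries H9, and C8 carries the furyl ring. H4-C4 and O9-H9 break, H4-C8 and H9-N5 form, C4-O9 gains double-bond character and C8-N5 drops to a single bond.

How would the two hydrogens travel? The forecaster reasoned that H4 would move to C8 as a hydride and H9 to N5 as a proton, both in one event.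

How hard should that be? The forecaster argued that the difluoromethyl group would make partner A a poor hydride donor. It reasoned that the furyl ring would lose its conjugation with the imine double bond once C8 turned tetrahedral. The forecaster judged that both effects would add to the intrinsic barrier of an uncatalysed transfer and to the free-energy penalty of lost motion when two molecules lock into one arrangement.

Which end of the path should the saddle point look like? The forecaster expected the step to be endergonic, and it concluded that the transition state should be late.

Where should H9 sit there? The forecaster pictured H9 somewhat nearer N5 than a midpoint. It expected H9-N5 to be short already and O9-H9 to be stretched with the bond still present.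

Now the calculation, starting with the shape of the path. Does it stop anywhere between its two ends? The path has a single stage.

How high is the climb? Energies are given in free energy (harmonic, 1 atm) at ωB97M-V/def2-TZVP//B3LYP-D3(BJ)/def2-SVP in the gas phase and a barrier is counted from the separated molecules, unless something else is named. The optimised saddle point carries a barrier of 18.5 kcal/mol above the separated molecules, in electronic energy at B3LYP-D3(BJ)/def2-SVP in the gas phase. The barrier in free energy (harmonic, 1 atm) above the separated molecules in the gas phase, always with the saddle point and the minima on both sides as optimised at B3LYP-D3(BJ)/def2-SVP, comes to 29.1 kcal/mol at B3LYP-D3(BJ)/def2-SVP, 34.9 kcal/mol at B3LYP-D3(BJ)/def2-TZVP, 40.3 kcal/mol at M06-2X/6-311+G(d,p), 41.2 kcal/mol at M06-2X/def2-TZVP and 40.0 kcal/mol at ωB97M-V/def2-TZVP. The blind forecast of 41.0 kcal/mol for the barrier in free energy (harmonic, 1 atm) above the separated molecules at ωB97M-V/def2-TZVP//B3LYP-D3(BJ)/def2-SVP in the gas phase was 1.0 kcal/mol too high, which counts as a hit. The step as a whole comes with a reaction energy that comes to 4.1 kcal/mol between the separate, relaxed molecules of the two sides, in free energy (harmonic, 1 atm) at ωB97M-V/def2-TZVP//B3LYP-D3(BJ)/def2-SVP in the gas phase.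

Where does that cost sit in the two molecules? The electronic distortion energy of partner A at B3LYP-D3(BJ)/def2-SVP in the gas phase, 96.5 kcal/mol, is larger than that of partner B, 11.6 kcal/mol. Facing it stands an electronic interaction energy of -89.7 kcal/mol between the two distorted partners at the transition state at B3LYP-D3(BJ)/def2-SVP in the gas phase.

Does charge pass between the partners? By bond order is meant the Wiberg bond order in the IAO basis, by charge the IAO charge, at B3LYP-D3(BJ)/def2-SVP. Partner B has given up 0.07 e of charge at the transition state, and partner A has taken up 0.07 e of charge at the transition state. On the orbital side, the gap from the HOMO of partner B to the LUMO of partner A at B3LYP-D3(BJ)/def2-SVP, 7.6 eV, is larger than the gap from the HOMO of partner A to the LUMO of partner B at B3LYP-D3(BJ)/def2-SVP, 6.7 eV.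

Where does H9 sit at the saddle point? The path closes with H9-N5 at 1.02 Å at the product end of the path, and the optimised structure has H9-N5 at 1.07 Å at the transition state. The forecast of 1.28 Å for H9-N5 was 0.21 Å too long. On the oxygen side the path opens with O9-H9 at 0.99 Å at the reactant end of the path, and the saddle point has O9-H9 at 1.60 Å at the transition state. The forecast of 1.18 Å for O9-H9 was 0.42 Å too short.

And H4, the other hydrogen on the move? On the carbon it leaves, the path opens with H4-C4 at 1.11 Å at the reactant end of the path, and the saddle point has H4-C4 at 1.29 Å at the transition state. On the carbon it reaches, the saddle point has H4-C8 at 1.50 Å, and the path closes with H4-C8 at 1.11 Å at the product end of the path.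

How far has each bond come in bond order? Of the forming pair, the bond order of H9-N5 at the transition state, 0.74, is larger than that of H4-C8, 0.34. Of the breaking pair, the bond order of O9-H9 at the transition state, 0.15, is smaller than that of H4-C4, 0.54. H9-N5 has made 79% of its change in bond order at the transition state, and O9-H9 has made 81% of its change in bond order. H4-C8 has made 37% of its change in bond order, and H4-C4 has made 42% of its change in bond order. The four forming and breaking bonds have made 60% of their change in bond order on average, with a synchronicity of 0.78 at the transition state. The blind forecast that the transition state would be late does not hold: the saddle point is central.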